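Let us put both reactions on the board and read them. The vinyl member is `C=C[N:6]=[N+:2]=[N-:5].CCO[C:8]1=[CH:7]CCC1>>C=C[N:6]1[N:2]=[N:5][C@@H:7]2CCC[C@:8]12OCC`, and the cyanomethyl member is `N#CC[N:6]=[N+:2]=[N-:5].CCO[C:8]1=[CH:7]CCC1>>CCO[C@:8]12CCC[C@H:7]1[N:5]=[N:2][N:6]2CC#N`. The partner is the same in both, `CCO[C:8]1=[CH:7]CCC1`: a five-membered carbon ring with a double bond between C7 and C8, an ethoxy group on C8 and a hydrogen on C7. Across from it stands the azide chain N6, N2, N5, with N5 at the bare end and N6 carrying the group we have varied. Two bonds form, N6-C8 and N5-C7, and a new five-membered ring closes from N6, N2, N5, C7 and C8. C8-C7 drops to a single bond, and N6-N2 drops to a single bond.

Now the one change. It sits on N6, an atom that gains a bond in this step. In the vinyl member a carbon of a double bond is attached directly to N6; in the cyanomethyl member a methylene carbon is attached to N6, and the cyano group hangs on that methylene. That leaves us some open questions. How high is the barrier in each member? Does the group on N6 touch the bond at its own atom, N6-C8, or N5-C7 at the other end as well? How evenly do the two new bonds come in? Where does each step end?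

The barrier comes up for us now. For the energies we write on this board, unless the sentence names something else, read every energy as electronic energy at ωB97M-V/def2-TZVP on geometries from B3LYP-D3(BJ)/def2-SVP in the gas phase and every barrier as measured from the separated molecules. In the calculation, from the cyanomethyl member to the vinyl member the barrier in electronic energy above the separated molecules at ωB97M-V/def2-TZVP//B3LYP-D3(BJ)/def2-SVP in the gas phase goes up by 4.4 kcal/mol, from 14.7 kcal/mol to 19.1 kcal/mol.

Next we look at each transition state, taking N6-C8 at the atom with the group and then N5-C7. By bond order is meant the Wiberg bond order in the IAO basis, at B3LYP-D3(BJ)/def2-SVP. Has either new bond come a different distance in the two members? Side by side, the two members are about the same in the mean share of their change in bond order that the two forming bonds have made, the share of its change in bond order that N6-C8 has made and the share of its change in bond order that N5-C7 has made, all at the transition state. Which of the two new bonds has come further inside each structure? Looking at them in turn, at the transition state of the vinyl member, N6-C8 is less advanced than N5-C7, and at the transition state of the cyanomethyl member, N5-C7 is further along than N6-C8.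

How evenly do the two bonds change? Here the synchronicity at the transition state of the vinyl member, 0.70, is larger than that at the transition state of the cyanomethyl member, 0.62. And where on the path do these saddle points stand? For the pair, the transition state is early in both members.

Where does the step end in energy? Here the calculation has it that the reaction energy in electronic energy between the separate, relaxed molecules of the two sides at ωB97M-V/def2-TZVP//B3LYP-D3(BJ)/def2-SVP in the gas phase for the cyanomethyl member, -36.6 kcal/mol, and that for the vinyl member, -36.8 kcal/mol, are about the same.

For the method that built the geometries, the barrier in electronic energy above the separated molecules at B3LYP-D3(BJ)/def2-SVP in the gas phase for the vinyl member, 11.2 kcal/mol, is higher than that for the cyanomethyl member, 7.0 kcal/mol.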